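How does this cation close its ring, and how high is the barrier on the way?

Let us start at the reactant end of the path and simply read the drawing, which shows `CC(C)(C)/[C:4](C(=[OH+])[CH:5]=[CH2:9])=[CH:7]\C(F)(F)F>>CC(C)(C)[C:4]1=C(O)[CH+:5][CH2:9][C@H:7]1C(F)(F)F`. The step drawn here, read from left to right, is a Nazarov cyclisation.

Take the left side atom by atom. A central carbon, unlabelled, carries a doubly bonded oxygen that bears a hydrogen and the positive charge. Two arms leave this carbon. One arm is C5, double-bonded to the methylene end C9. C5 carries one hydrogen and C9 carries two. The other arm is C4, which holds the tert-butyl group and is double-bonded to C7, and C7 in turn holds the trifluoromethyl group and one hydrogen. So the two outer carbons of the arms are C9 and C7, and these are the atoms that meet.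

Now the right side. C9-C7 forms. The molecule there holds a five-membered carbon ring. In that ring C9-C5 drops to a single bond, and C4-C7 drops to a single bond as well. C4 and C7 stay neighbours, each with its group. C4 is now double-bonded to the central carbon, which keeps its oxygen as a hydroxyl group, and the positive charge is drawn on C5.

The drawing leaves open what the path does between these two sides, so we turn to the calculation. The level is B3LYP-D3(BJ)/def2-SVP in the gas phase and the energies are given in electronic energy, unless something else is named; a barrier is counted from the minimum at the reactant end of the path. By bond order is meant the Wiberg bond order in the IAO basis, by charge the IAO charge.

Keep your eye on C9 and C7. 24% into the stretch of the path in which the bonds change, the electronic energy at B3LYP-D3(BJ)/def2-SVP in the gas phase stands at 9.6 kcal/mol above the minimum at the reactant end of the path; C9-C7 is 2.53 Å long (bond order 0.14).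

Where does the transition state lie? The transition state comes at 50% of the stretch of the path in which the bonds change.

How high is it? The climb comes out as a 12.4 kcal/mol barrier in electronic energy above the minimum at the reactant end of the path at B3LYP-D3(BJ)/def2-SVP in the gas phase. Beside it stands a 14.3 kcal/mol barrier in electronic energy above the minimum at the reactant end of the path at ωB97M-V/def2-TZVP//B3LYP-D3(BJ)/def2-SVP in the gas phase.

How far has the bond change come at that saddle point? Judged by how far the bond change has come at the transition state, 34% (under 40% early, over 60% late), the transition state is early; the per cent of the stretch says where it lies on the way, which is another measure.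

And where does the new bond C9-C7 reach the middle of its change? C9-C7 reaches half of its change at 61% of the stretch of the path in which the bonds change. Along the path the bonds change in one stage.

Look at C9-C7 once more. 99% into the stretch of the path in which the bonds change, the electronic energy at B3LYP-D3(BJ)/def2-SVP in the gas phase stands at 8.2 kcal/mol below the minimum at the reactant end of the path; C9-C7 is 1.62 Å long (bond order 0.92). At 99% of that stretch the path is not yet at its end: the energy there lies 12.6 kcal/mol above the minimum at the product end of the path. The calculation gives a reaction energy of -20.8 kcal/mol in electronic energy between the minima at the two ends of the path at B3LYP-D3(BJ)/def2-SVP in the gas phase.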